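`C[B:2](C)[CH2:1][C:4](c1ccoc1)=[O:5]`

Notes to self, boron shift on the furyl ketone. C1 is a methylene carbon with two heavy neighbours: boron B2 and the carbonyl carbon C4. B2 also carries two methyl groups, so it has three carbon neighbours and no fourth group. C4 is double-bonded to O5, and its third neighbour is a furan ring. That ring is five-membered, with one ring oxygen, and it is attached through a carbon not adjacent to that oxygen. As drawn: `C[B:2](C)[CH2:1][C:4](c1ccoc1)=[O:5]>>C[B:2](C)[O:5][C:4](c1ccoc1)=[CH2:1]`. The step drawn here, read from left to right, is a 1,3-shift of boron from carbon to oxygen in an alpha-boryl ketone. Reading across the arrow, B2-O5 forms and B2-C1 breaks, while C1-C4 rises to a double bond and C4-O5 drops to a single bond.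

Now what one would expect from the structures alone. The forecaster reasoned that boron would act as a strong electrophile and O5 as a good Lewis base. It expected O5 to begin bonding to B2 before B2-C1 had broken much, with the new bond running slightly ahead of the old one's cleavage. The forecaster assumed that the enolate side would be considerably more stable, so the transition state should lie early. It expected one smooth stage. The forecaster reasoned that the ring on C4 should lower the barrier somewhat, and that the two methyl groups on B2 should keep the barrier from being very small.

On to the path. The level is B3LYP-D3(BJ)/def2-SVP in the gas phase and the energies are given in electronic energy, unless something else is named; a barrier is counted from the minimum at the reactant end of the path. By bond order is meant the Wiberg bond order in the IAO basis, by charge the IAO charge. The bonds to track are B2-O5 and B2-C1. Keep an eye on B2: At 25% of the stretch of the path in which the bonds change the electronic energy at B3LYP-D3(BJ)/def2-SVP in the gas phase is 4.6 kcal/mol above the minimum at the reactant end of the path, with B2-O5 at 1.91 Å (bond order 0.39), B2-C1 at 1.66 Å (0.86).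

Where on the path is the transition state? The transition state comes at 45% of the stretch of the path in which the bonds change. The blind forecast that the transition state would be early does not hold: the two forming and breaking bonds have made 51% of their change in bond order at the transition state, on average: by that measure (under 40% early, over 60% late) it is central; where it lies on the way, in per cent of the stretch, is another measure.

Do B2-O5 and B2-C1 change together or one after the other? The blind forecast that B2-O5 would change before B2-C1 along the path has the numbers leaning in its favour: they put B2-O5 ahead, though not by enough on every measure for a firm call. Bond by bond, B2-O5 reaches half of its change at 40% of the stretch of the path in which the bonds change, and B2-C1 reaches half of its change at 47% of that stretch. At the transition state, B2-O5 is further along than B2-C1.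

How high is the climb? The calculation gives a barrier in electronic energy above the minimum at the reactant end of the path at ωB97M-V/def2-TZVP//B3LYP-D3(BJ)/def2-SVP in the gas phase that comes to 6.7 kcal/mol. The path itself has a barrier in electronic energy above the minimum at the reactant end of the path at B3LYP-D3(BJ)/def2-SVP in the gas phase that comes to 7.8 kcal/mol. The blind forecast of 12.0 kcal/mol for the barrier in electronic energy above the minimum at the reactant end of the path at B3LYP-D3(BJ)/def2-SVP in the gas phase came out 4.2 kcal/mol too high.

As for the profile, the blind forecast that the path would run in one stage holds: the path has a single stage.

Back to B2 and its two neighbours, C1 and O5: At 100% of the stretch of the path in which the bonds change the electronic energy at B3LYP-D3(BJ)/def2-SVP in the gas phase is 11.2 kcal/mol below the minimum at the reactant end of the path, with B2-O5 at 1.39 Å (bond order 1.09), B2-C1 at 2.87 Å (0.02). The point at 100% of that stretch is not the path's end: its energy stands 7.5 kcal/mol above the minimum at the product end of the path. The step as a whole has a reaction energy of -18.7 kcal/mol in electronic energy between the minima at the two ends of the path at B3LYP-D3(BJ)/def2-SVP in the gas phase.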